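Let us put on the board what the forecaster could see: the open chain `C/[N:6]=[C:3](C)/[C:2](C)=[CH:4]\N`, the ring `C[N:6]1[CH:4](N)[C:2](C)=[C:3]1C`, the list of bonds that change, and the question asked. What it could not see is any number from the calculation.

We read the drawing for ourselves. N6 carries a methyl group and is doubly bonded to C3. C3 and C2 each carry a methyl group. C4 carries the amino group and one hydrogen. In the product C4-N6 forms, and the reacting atoms make a ring of four atoms. C2-C4 drops to a single bond, C3-C2 rises to a double bond, and C3-N6 drops to a single bond.

Now the forecast. The forecaster reasoned that this is a four-electron ring closure of a conjugated chain. It reasoned that the open chain would give up its conjugation and a double bond on the way to a small ring, so the step should cost energy overall. From that cost the forecaster concluded that the transition state would lie near the ring. The forecaster thought that the amino group on C4 might support positive charge growing there, and that this could take something off the barrier. The forecaster held that the price of closing the small ring would still set the height of the barrier. For the new bond the forecaster expected the two ends to stand close together at the transition state, since bonds between carbon and nitrogen should be short ones.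

We turn to the calculation, geometry to begin with. For the course of the reaction it finds that the path runs in one stage. At the saddle point it gives C4-N6 at 2.19 Å at the transition state, and the mode that carries the molecule across has a single imaginary frequency of 405i cm-1. In the closed ring we find C4-N6 at 1.54 Å at the product end of the path.

A word on terms before we ask how far the bonds have come: by bond order is meant the Wiberg bond order in the IAO basis, by charge the IAO charge, at B3LYP-D3(BJ)/def2-SVP. The calculation gives C4-N6 with a bond order of 0.38 at the transition state, and C4-N6 has made 37% of its change in bond order. Around the ring we have C2-C4 with a bond order of 1.19, C3-C2 with a bond order of 1.43 and C3-N6 with a bond order of 1.41. For the charge at the carbon end the calculation gives 0.02 e on C4 at the reactant end of the path and 0.12 e on C4 at the transition state.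

Now the energies, and their convention: barriers are counted from the minimum at the reactant end of the path; unless something else is named they are given in electronic energy, in the gas phase, at ωB97M-V/def2-TZVP//B3LYP-D3(BJ)/def2-SVP. Across the methods, the same saddle point gives a barrier in electronic energy above the minimum at the reactant end of the path in the gas phase of 48.7 kcal/mol at B3LYP-D3(BJ)/def2-SVP, 50.5 kcal/mol at M06-2X/def2-TZVP and 48.6 kcal/mol at ωB97M-V/def2-TZVP. For the whole step the calculation gives a reaction energy of 18.7 kcal/mol in electronic energy between the minima at the two ends of the path at ωB97M-V/def2-TZVP//B3LYP-D3(BJ)/def2-SVP in the gas phase.

Then the guesses, one at a time. On the height: the blind forecast of 37.0 kcal/mol for the barrier in electronic energy above the minimum at the reactant end of the path at ωB97M-V/def2-TZVP//B3LYP-D3(BJ)/def2-SVP in the gas phase came out 11.6 kcal/mol too low. On the distance: the blind forecast of 2.05 Å for C4-N6 at the transition state came out 0.14 Å too short, which counts as a hit. On where the saddle point lies: the blind forecast that the transition state would be late does not hold: the saddle point is early.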